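The question is how high the barrier of the step `C/[N+:3]([O-:6])=[CH:7]/C1CC1.C[C:5](CC#N)=[CH2:1]>>C[N:3]1[O:6][CH2:1][C@@:5](C)(CC#N)[C@@H:7]1C1CC1` is, and from where that height is counted.

As drawn, from left to right, this step is a 1,3-dipolar cycloaddition of a nitrone to an alkene.

Two new bonds have to be made, C7-C5 and O6-C1. C7-N3 drops to a single bond, and C5-C1 drops to a single bond. In the first reactant, C7 carries the cyclopropyl group, while N3 carries a methyl group and the formal positive charge, and O6 carries the formal negative charge. In the second reactant, C5 bears a methyl group and a cyanomethyl group, and C1 is a methylene end. C7 is joined to C5 and O6 to C1, so a ring closes through N3. The product holds a five-membered ring with nitrogen and oxygen side by side. The transition state of this step has the exo shape.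

How high does the saddle point stand? Which minimum serves as the zero? What do other levels give on the same structures, and what happens to the count in a continuum medium?

A convention comes first: unless something else is named, barriers are counted from the separated molecules and given in electronic energy, in the gas phase, at ωB97M-V/def2-TZVP//B3LYP-D3(BJ)/def2-SVP. For this step the calculation gives a 17.1 kcal/mol barrier at ωB97M-V/def2-TZVP//B3LYP-D3(BJ)/def2-SVP in the gas phase, in electronic energy, above the separated molecules.

The two molecules also form a complex, and this minimum at the reactant end of the path is a starting point of its own. The same saddle point then carries a 27.0 kcal/mol barrier at ωB97M-V/def2-TZVP//B3LYP-D3(BJ)/def2-SVP in the gas phase, in electronic energy, above the complex of the two partners.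

How far apart do the two zeros lie? Counted from the complex of the two partners the barrier in electronic energy at B3LYP-D3(BJ)/def2-SVP in the gas phase is 12.5 kcal/mol higher than counted from the separated molecules. The depth of the complex is no sharp number here: in a double-zeta basis close partners borrow each other's basis functions, and that lowers both the complex and the transition state by a few kcal/mol against the separated molecules.

Now the level of theory. One set of structures, the saddle point and the minima on both sides as optimised at B3LYP-D3(BJ)/def2-SVP, gives a barrier in electronic energy above the separated molecules in the gas phase of 11.6 kcal/mol at B3LYP-D3(BJ)/def2-SVP, 11.4 kcal/mol at B3LYP-D3(BJ)/6-31G(d), 10.7 kcal/mol at PBE0-D3(BJ)/def2-SVP, 16.1 kcal/mol at PBE0-D3(BJ)/def2-TZVP and 17.1 kcal/mol at ωB97M-V/def2-TZVP. Each of these values can be set against the level of the geometry. In the first comparison, going from B3LYP-D3(BJ)/def2-SVP to B3LYP-D3(BJ)/6-31G(d)//B3LYP-D3(BJ)/def2-SVP, in electronic energy in the gas phase, moves the barrier, counted from the separated molecules, by 0.2 kcal/mol: the two values count as about the same. In the second, going from B3LYP-D3(BJ)/def2-SVP to PBE0-D3(BJ)/def2-SVP//B3LYP-D3(BJ)/def2-SVP, in electronic energy in the gas phase, moves the barrier, counted from the separated molecules, by 0.9 kcal/mol: the two values count as about the same. In the third, going from B3LYP-D3(BJ)/def2-SVP to PBE0-D3(BJ)/def2-TZVP//B3LYP-D3(BJ)/def2-SVP, in electronic energy in the gas phase, raises the barrier, counted from the separated molecules, by 4.5 kcal/mol.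

What happens once a continuum medium surrounds the molecules? Four settings answer this. In the first, the barrier, counted from the separated molecules, rises by 4.8 kcal/mol on the way from the gas phase into a conductor-like polarizable continuum model of acetonitrile, at B3LYP-D3(BJ)/def2-SVP, in electronic energy. In the second, the barrier, counted from the separated molecules, rises by 4.6 kcal/mol on the way from the gas phase into the SMD (solvation model based on density) continuum model of acetonitrile, at B3LYP-D3(BJ)/def2-SVP, in electronic energy. In the third, the barrier, counted from the separated molecules, rises by 2.5 kcal/mol on the way from the gas phase into a conductor-like polarizable continuum model of toluene, at B3LYP-D3(BJ)/def2-SVP, in electronic energy. In the fourth, the barrier, counted from the separated molecules, rises by 3.2 kcal/mol on the way from the gas phase into the SMD (solvation model based on density) continuum model of toluene, at B3LYP-D3(BJ)/def2-SVP, in electronic energy.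

Where does the step lead? The step shows a -12.0 kcal/mol reaction energy at B3LYP-D3(BJ)/def2-SVP in the gas phase, in electronic energy, between the minima at the two ends of the path. The path closes with a -18.9 kcal/mol reaction energy at ωB97M-V/def2-TZVP//B3LYP-D3(BJ)/def2-SVP in the gas phase, in electronic energy, between the minima at the two ends of the path.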